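`N[C@H:4]1[C:1](O)=[NH+:9][C-:2](O)[C@@H:5]1N`

One bond has to break: C5-C4. That is the only sigma bond that goes. Let me write the step down and look at it: `N[C@H:4]1[C:1](O)=[NH+:9][C-:2](O)[C@@H:5]1N>>N/[CH:4]=[C:1](/O)[NH:9]/[C:2](O)=[CH:5]\N`.

I start from `N[C@H:4]1[C:1](O)=[NH+:9][C-:2](O)[C@@H:5]1N`. It is a ring of five atoms: C4, C1, N9, C2, C5. C4 and C5 each carry an amino group. C1 and C2 each carry a hydroxyl group. N9 sits between C1 and C2 and bears the formal positive charge. C2 bears the formal negative charge.

Now I cut. C5-C4 breaks, so the ring opens into a chain. The chain runs C4, C1, N9, C2, C5. What happens to the neighbours of the cut? C2-C5 rises to a double bond. C1-C4 rises to a double bond. N9-C1 drops to a single bond. I check the product, `N/[CH:4]=[C:1](/O)[NH:9]/[C:2](O)=[CH:5]\N`. Two carbon-carbon double bonds, one at each end. N9 is neutral in the middle and still holds its hydrogen. The formal charges are gone. The atom count is unchanged. Good.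

At the saddle point the reacting atoms form a ring of five atoms.

Next I need energies, and I fix the convention before any number: the level is B3LYP-D3(BJ)/def2-SVP in the gas phase and the energies are given in electronic energy, unless something else is named; a barrier is counted from the minimum at the reactant end of the path.

The structures of the saddle point and of the minima on both sides were optimised at that level. Every other level is a single point on those structures. What do I want to know? How high is the climb at the level of the optimisation? What does the barrier become with the dispersion term taken out? What does it become at the third level?

I take the barriers one level after another, and the calculation gives them side by side: keeping the structures of the saddle point and of the minima on both sides as B3LYP-D3(BJ)/def2-SVP gave them, the barrier in electronic energy above the minimum at the reactant end of the path in the gas phase is 38.1 kcal/mol at B3LYP-D3(BJ)/def2-SVP, 39.2 kcal/mol at B3LYP/def2-SVP and 37.4 kcal/mol at M06-2X/def2-TZVP.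

Now the reaction energies, in the same order of levels. At the level of the optimisation the calculation gives a reaction energy in electronic energy between the minima at the two ends of the path at B3LYP-D3(BJ)/def2-SVP in the gas phase that comes to -23.9 kcal/mol. The second level gives a reaction energy in electronic energy between the minima at the two ends of the path at B3LYP/def2-SVP//B3LYP-D3(BJ)/def2-SVP in the gas phase that comes to -24.3 kcal/mol. The third level gives a reaction energy in electronic energy between the minima at the two ends of the path at M06-2X/def2-TZVP//B3LYP-D3(BJ)/def2-SVP in the gas phase that comes to -25.2 kcal/mol.

Then the shifts of the barrier. For the dispersion term the calculation says that at B3LYP-D3(BJ)/def2-SVP, in electronic energy, the D3(BJ) dispersion term lowers the barrier, counted from the minimum at the reactant end of the path, by 1.1 kcal/mol. For the third level it says that in electronic energy in the gas phase, the change from B3LYP-D3(BJ)/def2-SVP to M06-2X/def2-TZVP//B3LYP-D3(BJ)/def2-SVP moves the barrier, counted from the minimum at the reactant end of the path, by 0.7 kcal/mol, which counts as about the same.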